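`C[C:3](=O)[C:1](C)(C)[N:7]=[CH2:8]`

C3-C8 must form and C1-C3 must break, in the step `C[C:3](=O)[C:1](C)(C)[N:7]=[CH2:8]>>C[C:3](=O)[CH2:8][N:7]=[C:1](C)C`. What is called its class here: steps of two public data sets, computed anew, whose bonds form, break and change in order between the same elements and in the same pattern as this one's.

What is the starting molecule? The reactant `C=NC(C)(C)C(C)=O` is a single open chain with no ring and no formal charge. It holds two groups, a ketone and an imine, and one carbon links them.

What sits at the reacting atoms? C1 is that linking carbon: it bears two methyl groups, has single bonds to C3 and N7, and carries no hydrogen. C3 is the carbonyl carbon of the ketone, and it bears a methyl group and a doubly bonded oxygen. C8 is a methylene end with two hydrogens, doubly bonded to N7. N7 has no further substituent: C1 and C8 are its two neighbours.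

Which bonds change, and how? C3-C8 forms and C1-C3 breaks. The acetyl group, made up of C3 with its methyl group and oxygen, passes from C1 to C8. C1-N7 rises to a double bond, and C8-N7 drops to a single bond. No hydrogen changes its atom. At the saddle point, C1, C3, C8 and N7 form a ring of four atoms.

What does the product bear that is new? In `C[C:3](=O)[CH2:8][N:7]=[C:1](C)C`, again an open chain, C8 is a methylene group between the carbonyl carbon C3 and N7. C1, with its two methyl groups, is now the imine carbon.

Barriers from the minimum at the reactant end of the path, in electronic energy, in the gas phase, on geometries optimised at B3LYP-D3(BJ)/def2-SVP. From M06-2X/def2-TZVP to ωB97M-V/def2-TZVP this step's barrier goes from 67.1 kcal/mol to 69.2 kcal/mol: by +2.1 kcal/mol. Eight of ten of the 135 steps of its class computed alike show a move between -1.7 kcal/mol and +2.5 kcal/mol, with a median of +0.7 kcal/mol: this step lies inside that span. What to allow for on a next step of this class computed alike: 2.4 kcal/mol around the barrier at M06-2X/def2-TZVP with the class's median added, as in eight of ten or more of these steps. For this step too the sum came within the allowance: 67.8 kcal/mol, 1.4 kcal/mol from its barrier at ωB97M-V/def2-TZVP; without the median added the miss is 2.1 kcal/mol; this step is itself among the 135 steps counted.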